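`[Cl:3][c:4]1c(cc[cH:5][c:9]1-[c:6]1[n:8]nn[n:7]1[CH2:2]c1cnccc1)C(F)(F)F`

Both ends of this step hold the same molecule, drawn alike: a benzene ring joined through C9 to C6 of a tetrazole, with a trifluoromethyl group on the benzene ring and a pyridylmethyl group on N7. `[Cl:3][c:4]1c(cc[cH:5][c:9]1-[c:6]1[n:8]nn[n:7]1[CH2:2]c1cnccc1)C(F)(F)F` The moving part is C6-C9. No bond forms or breaks: this is a biaryl-type turn through the plane. Around C6-C9, C4 bears a chlorine, C5 bears a hydrogen, N7 bears a methylene carbon and N8 is bare. The source of both energies and geometries is a neural network potential named OrbMol v2.

The forecaster, working from the drawing alone, judged both flanks of the bond crowded, with the large chlorine Cl3 on C4 and the methylene on N7 set against only H5 on C5 and the bare N8. For the passage through the ring plane, the forecaster took the pairing of N7 with H5 and N8 with Cl3 as the kinder of the possible ones, yet still costly, since the methylene and H2 pressed against H5 and the electron-rich lone pair of N8 sat against the chlorine. The forecaster reasoned that the tetrazole splayed its neighbours outward, easing these contacts compared with a biaryl built from benzene rings alone, and that the outer angles could open further at the top of the barrier. Conjugation between the rings was thought to return only a little energy, the tetrazole being electron-poor. The start was accordingly pictured as strongly twisted but short of perpendicular, held there by residual conjugation and a favourable contact between the chlorine side and the methylene group. The barrier was then built by adding a cost for methylene against hydrogen to a greater cost for chlorine against nitrogen.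

The calculation follows the tetrazole as it turns against the benzene ring. At the transition state N7 faces C5 and N8 faces C4. At the saddle point the angle between the two ring planes comes to 0°; it is about 65° in the form it leaves and about 75° in the form it reaches. The forecast of 68° for the twist at the start was about 3° too wide. Where N7 passes C5, the nearest approach is H2···H5 at 1.97 Å. At the transition state, where N8 meets C4, N8···Cl3 is down to 2.85 Å. C6-C9 is 1.47 Å in the form it leaves, 1.48 Å at the saddle point and 1.47 Å in the form it reaches. The angle C6-C9-C5 goes from 119° through 120° at the saddle point to 119°.

The energies of the path come next. Numbers mean gas-phase electronic energy, counted from the first minimum, except where stated. The step requires a climb of 10.7 kcal/mol in electronic energy to the saddle point and a barrier of 11.6 kcal/mol in free energy at 298 K, low modes treated after Grimme. The path started from one starting conformer. For the barrier in electronic energy the guess stood at 8.5 kcal/mol, 2.2 kcal/mol too low. The potential was trained to match ωB97M-V/def2-TZVPD. The end lies at 0.9 kcal/mol in electronic energy against the start, which counts as level. The free energy of the step at 298 K comes to 0.9 kcal/mol. Only this passage was computed, not the one that brings N7 past C4.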